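`COc1ccc(-[n:6]2[n:8][n:1][c:5](C)[n:9]2)cc1`

Take the two bonds that have to break, C5-N1 and N6-N8, and find them in the reaction as drawn: `COc1ccc(-[n:6]2[n:8][n:1][c:5](C)[n:9]2)cc1>>COc1ccc([N-:6][N+:9]#[C:5]C)cc1.[N:8]#[N:1]`. The step drawn here, read from left to right, is a loss of dinitrogen from a 2-substituted tetrazole to a nitrile imine. What is the reactant? It holds a five-membered ring of four nitrogens and one carbon, running N6, N8, N1, C5, N9 and back to N6. What sits at the reacting atoms? N6 carries a benzene ring with a methoxy group para to N6, and C5 carries a methyl group. N8 and N1 are neighbours in the ring and bear no substituent; N9 bears none either and lies between C5 and N6. Where does the ring open? You break C5-N1 on one side of the N8-N1 pair and N6-N8 on the other, and that pair departs as a molecule of its own, dinitrogen, in which N8-N1 rises to a triple bond. What is new in the other product? You now have an open chain in which C5-N9 rises to a triple bond, N9 bears a formal positive charge and N6 bears a formal negative charge. The class here is one where one molecule passes through the saddle point; the barriers stand above the minimum at the reactant end of the path, and B3LYP-D3(BJ)/def2-SVP supplied energies, geometries and harmonic frequencies, for an ideal gas at 298.15 K and 1 atm. A free energy of activation holds more than the electronic barrier: the changes in zero-point energy and thermal enthalpy, and the entropy change times minus the temperature. This step's barrier: 40.1 kcal/mol in electronic energy, 35.8 kcal/mol in free energy; the correction is -4.3 kcal/mol. Taken alone the entropy term amounts to -1.3 kcal/mol; with one molecule, translation is kept and rotation nearly so, and what changes is vibration. A median correction of -4.3 kcal/mol comes from 64 counted steps of the class; the range -4.9 kcal/mol to -3.9 kcal/mol covers four of five; the step told here lies inside that range. With 4.3 kcal/mol taken off, the electronic barrier met the barrier in free energy within 0.6 kcal/mol in at least four of five counted steps; the same serves for a further step of the class. Here: 40.1 kcal/mol less 4.3 kcal/mol leaves 35.8 kcal/mol, against 35.8 kcal/mol computed: 0.0 kcal/mol apart, inside the margin.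

How often such an estimate holds was counted on some computed cases of the class; for further cases it may hold less often.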